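The cyanomethyl member: `N#CC[N:3]=[N+:2]=[N-:4].COC(=O)C[C:1]#[CH:5]>>COC(=O)C[c:1]1[n:4][n:2][n:3](CC#N)[cH:5]1`. The 3-chlorophenyl member: `Clc1cccc([N:3]=[N+:2]=[N-:4])c1.COC(=O)C[C:1]#[CH:5]>>COC(=O)C[c:1]1[n:4][n:2][n:3](-c2cccc(Cl)c2)[cH:5]1`. One class holds both reactions shown: taken from left to right as drawn, either one is a 1,3-dipolar cycloaddition of an azide to an alkyne.

The cyanomethyl member and the 3-chlorophenyl member have the same alkyne on the left-hand side: its carbons C1 and C5 are joined by a triple bond, C5 bears a hydrogen, and C1 bears a methylene carrying a methyl ester. Beside it stands an azide, a chain of three nitrogens, N3, N2 and N4, with N2 in the middle, a formal plus charge on N2 and a formal minus charge on N4. The right-hand side of each reaction is one molecule, built around a five-membered ring of three nitrogens and two carbons. Going round that ring, the atoms run C1, N4, N2, N3, C5 and back to C1. Two bonds form: N3-C5 and N4-C1. No bond between the labelled atoms is gone, though C5-C1 is no longer a triple bond and N2-N3 and N2-N4 are no longer plain double bonds, all now being ring bonds, and the formal charges on N2 and N4 are gone. The one group changed is the group on N3. In the cyanomethyl member it is a methylene carrying a cyano group; in the 3-chlorophenyl member it is a benzene ring with chlorine meta to the ring carbon bonded to N3. On both sides that group sits directly on N3, an atom with a new bond on the right-hand side, and the cyano group and the chlorine stand further off.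

Structures are not part of the comparison: reactants and products are those optimised at B3LYP-D3(BJ)/def2-SVP for both levels; neither the kind of energy nor the medium changes: each number is an electronic reaction energy in the gas phase; for both members the reaction energy is taken between the separate, relaxed molecules of the two sides, right-hand side less left-hand side; lower means more negative or less positive, and a lower member is named only where the two differ by more than 1.0 kcal/mol. At B3LYP/def2-SVP, -72.1 kcal/mol is computed as the reaction energy of the cyanomethyl member, -68.4 kcal/mol as that of the 3-chlorophenyl member; the cyanomethyl member's reaction energy is the lower of the two, by 3.7 kcal/mol. At B3LYP-D3(BJ)/def2-SVP the reaction energy of the cyanomethyl member is -77.5 kcal/mol and that of the 3-chlorophenyl member -74.4 kcal/mol; the difference comes to 3.1 kcal/mol, and the lower value belongs to the cyanomethyl member. Run the 3-chlorophenyl member's reaction forwards and the cyanomethyl member's backwards, on paper: the energy of that exchange is the 3-chlorophenyl member's reaction energy less the cyanomethyl member's. The step from B3LYP/def2-SVP to B3LYP-D3(BJ)/def2-SVP changes the reaction energy of the cyanomethyl member by -5.4 kcal/mol and that of the 3-chlorophenyl member by -6.0 kcal/mol: the difference goes from +3.7 kcal/mol to +3.1 kcal/mol, a change of 0.6 kcal/mol. In this class, where 697 pairs of 504 reactions are counted, this change of level shifts a reaction energy by 6.4 kcal/mol and the difference within a pair by 0.5 kcal/mol, median sizes; in eight pairs out of ten the difference changes by at most 1.0 kcal/mol; 446 pairs can be ranked at B3LYP/def2-SVP, and at B3LYP-D3(BJ)/def2-SVP the ranking is unchanged in 388, reversed in 4 and lost, as too close, in 54; this pair was itself counted for the class. Given a further pair from this class, the difference at B3LYP-D3(BJ)/def2-SVP can be put equal to the one at B3LYP/def2-SVP, a rule that is off by 1.0 kcal/mol or less eight times out of ten; of the 446 ranked pairs the ranking survives in 388; one reaction energy alone shifts by 6.4 kcal/mol in the median, at least double the 0.5 kcal/mol of a difference; whether either level is right in itself, these counts do not say. Held against that rule, this pair's difference changes by 0.6 kcal/mol, within the rule's 1.0 kcal/mol; and the cyanomethyl member keeps the lower reaction energy from B3LYP/def2-SVP to B3LYP-D3(BJ)/def2-SVP.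

How often such an estimate holds was counted on some computed cases of the class; for further cases it may hold less often.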